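The bonds to watch in `CCC(=O)[C@@H:5]1[CH2:6][C:8](OC)=[N:4]1>>CCC(=O)/[CH:5]=[N:4]/[C:8](OC)=[CH2:6]` are C6-C5, C6-C8, N4-C5 and C8-N4. C6-C5 breaks. C6-C8 rises to a double bond and N4-C5 rises to a double bond, while C8-N4 drops to a single bond. No bond forms between atoms that were apart in the drawing. As drawn, from left to right, this step is a four-electron ring opening of a 1-azetine.

What sits on these atoms? The drawn ring has four atoms. C5 carries one hydrogen and the ketone side chain, its carbonyl carbon attached directly to C5 and an ethyl group beyond it. C6 is a plain methylene with two hydrogens. C8 carries the methoxy group, and N4 has nothing besides its two ring bonds. In the product the ring is gone: C6 is a methylene end on C8, and N4 links C8 to C5, which still holds the ketone side chain.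

How far has C6-C5 stretched when the saddle point is reached? Have the two bonds that gain double-bond character kept pace with it? Does either end of the breaking bond pick up charge? And how high is the climb?

The optimised structures have C6-C5 at 1.57 Å at the reactant end of the path and C6-C5 at 2.17 Å at the transition state. Bond orders are Wiberg bond orders in the IAO basis and charges are IAO charges, at B3LYP-D3(BJ)/def2-SVP. On that count, C6-C5 stands at 48% of its change in bond order at the transition state, with the saddle point showing C6-C5 with a bond order of 0.55. Now the other three bonds. That structure has C6-C8 with a bond order of 1.27, N4-C5 with a bond order of 1.30 and C8-N4 with a bond order of 1.46.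

Next, the two carbons of the breaking bond. The calculation has -0.29 e on C6 at the reactant end of the path and -0.35 e on C6 at the transition state. For the other end it has -0.03 e on C5 at the reactant end of the path and 0.00 e on C5 at the transition state.

Where does all this lie between reactant and product? This is a central transition state, and along the path the bonds change in one stage.

Now the height of the climb. What follows is electronic energy at ωB97M-V/def2-TZVP on geometries from B3LYP-D3(BJ)/def2-SVP in the gas phase wherever nothing else is named, with each barrier counted from the reactant at its lowest located minimum. With the saddle point and the minima on both sides kept as optimised at B3LYP-D3(BJ)/def2-SVP, the barrier in electronic energy above the reactant at its lowest located minimum in the gas phase comes to 34.1 kcal/mol at B3LYP-D3(BJ)/def2-SVP, 33.1 kcal/mol at B3LYP-D3(BJ)/def2-TZVP, 39.1 kcal/mol at M06-2X/6-311+G(d,p), 40.6 kcal/mol at ωB97X-D/def2-SVP and 39.4 kcal/mol at ωB97M-V/def2-TZVP. Does a change of medium move the barrier? Going from the gas phase to a conductor-like polarizable continuum model of acetonitrile at B3LYP-D3(BJ)/def2-SVP, in electronic energy, moves the barrier, counted from the reactant at its lowest located minimum, by 0.2 kcal/mol, which counts as about the same. Going from the gas phase to a conductor-like polarizable continuum model of toluene at B3LYP-D3(BJ)/def2-SVP, in electronic energy, moves the barrier, counted from the reactant at its lowest located minimum, by 0.1 kcal/mol, which counts as about the same.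

Last, the end point of the step: the calculation arrives at a reaction energy in electronic energy between the separate, relaxed molecules of the two sides at ωB97M-V/def2-TZVP//B3LYP-D3(BJ)/def2-SVP in the gas phase that comes to 4.8 kcal/mol.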